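`[NH:7]=[NH:1].FC(F)(F)C[C:3]#[CH:2]`

Two bonds have to be made, H7-C2 and H1-C3, and two have to be broken, H7-N7 and N1-H1. In the same step, H7 passes from N7 to C2 and H1 passes from N1 to C3. The molecule that gives up these two hydrogen atoms is diimide, `[NH:7]=[NH:1]`. It consists of two nitrogen atoms, N7 and N1, joined by a double bond; H7 is bonded to N7 and H1 to N1, and neither nitrogen carries anything else. The molecule that takes up the hydrogen atoms is `FC(F)(F)C[C:3]#[CH:2]`, a chain of four carbon atoms with a triple bond at one end. C2 is the terminal carbon of that triple bond and carries one hydrogen of its own. C3 is the inner carbon of the triple bond and carries no hydrogen. Its one substituent is a methylene group, and this methylene group bears a trifluoromethyl group. The methylene carbon is thus attached directly to the reacting atom C3, while the trifluoromethyl group is attached to the methylene carbon and touches neither C2 nor C3. Each of the two reacting carbons receives one hydrogen atom, and both hydrogen atoms come from the same molecule of diimide. C2-C3 drops to a double bond. N7-N1, a double bond in diimide, is a triple bond in the dinitrogen `[N:7]#[N:1]`, which carries no hydrogen. The carbon product is `FC(F)(F)C[CH:3]=[CH2:2]`, a chain of four carbon atoms with a double bond at one end. C2 is now a methylene end with its original hydrogen and the former H7. C3 carries the former H1 and the same methylene group as in the reactant. The trifluoromethyl group stays where it was, on the methylene carbon, and its fluorine atoms take part in none of the bonds that change.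

For this reaction's class there is a card, counted over 43 reactions that we computed ourselves; as drawn, each is a diimide reduction of an alkyne, and each has a path that joins its two ends; all of them pair diimide in its cis form with ethyne or another terminal alkyne. Energies are electronic energies at ωB97M-V/def2-TZVP//B3LYP-D3(BJ)/def2-SVP in the gas phase; a barrier counts from the separated molecules. On the card the middle eight tenths of the barriers run from 2.1 kcal/mol to 3.9 kcal/mol, around a median of 3.4 kcal/mol. As an estimate for a member left out, the median of the others has a mean absolute error of 0.6 kcal/mol; for 95% of the members it lies within two kcal/mol. The card's estimate for this reaction, made without it, comes to 3.4 kcal/mol. Computed for this reaction itself, the barrier is 3.4 kcal/mol. This barrier lies inside the span in which eight of ten of the card's barriers lie. The estimate came out exactly right, to the tenth; the card's mean error is 0.6 kcal/mol. At the saddle point, H7-C2: between 1.67 Å and 1.75 Å in eight of ten of the card's reactions, 1.72 Å by the card's estimate, 1.75 Å in the calculation; H1-C3: between 1.72 Å and 1.78 Å in eight of ten of the card's reactions, 1.75 Å by the card's estimate, 1.77 Å in the calculation; H7-N7: between 1.11 Å and 1.13 Å in eight of ten of the card's reactions, 1.11 Å by the card's estimate, 1.11 Å in the calculation; N1-H1: between 1.10 Å and 1.11 Å in eight of ten of the card's reactions, 1.11 Å by the card's estimate, 1.10 Å in the calculation. The saddle point is early, judged by how far the bond changes have come.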